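In the reaction `CC(C)(C)[c:9]1[n:3][s:2][c:7](=O)[o:6]1>>CC(C)(C)[C:9]#[N+:3][S-:2].O=[C:7]=[O:6]`, a tert-butyl group stands on C9 and an exocyclic carbonyl oxygen on C7, while S2 and O6 carry no substituent.

As drawn, from left to right, this step is a loss of carbon dioxide from a 1,3,4-oxathiazol-2-one to a nitrile sulfide.

What are the molecules on each side? The reactant `CC(C)(C)c1nsc(=O)o1` is one neutral five-membered ring, with sulfur, nitrogen, oxygen and two carbons as its ring atoms. The product side has two molecules. One is the open chain `CC(C)(C)C#[N+][S-]`, with the tert-butyl group at its carbon end and sulfur at its other end. The other is carbon dioxide, `O=C=O`.

Which bonds are gone on the product side? Two bonds break, C9-O6 and S2-C7. Both are ring bonds, and their loss parts the ring into two fragments: C9, N3 and S2 in one, C7, O6 and the carbonyl oxygen in the other.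

Which bonds are new? No pair of atoms is bonded on the product side that was unbonded in the reactant. The new features lie in the drawn bonds between atoms already joined: C9-N3 is drawn as a triple bond in the nitrile sulfide, and C7-O6 rises to a double bond in carbon dioxide.

Where do formal charges appear? The nitrile sulfide is drawn with a positive charge on N3 and a negative charge on S2.

The geometries, the harmonic frequencies and the energies all come from one level, B3LYP-D3(BJ)/def2-SVP in the gas phase; in this class one molecule becomes two; each reaction energy is the difference between the separate, relaxed molecules of the two sides: what the product side has, less what the reactant side has; each species counts as an ideal gas at 1 atm, 298.15 K. In electronic energy the reaction energy is 16.2 kcal/mol, in free energy 2.5 kcal/mol: this step's correction comes to -13.7 kcal/mol. By itself the entropy term is -12.4 kcal/mol: each of the two products has translation and rotation of its own, where the one reactant had a single share; the remaining -1.3 kcal/mol of the correction comes from zero-point energy and thermal enthalpy. Taking every class together, over 8,144 computed steps in which one molecule becomes two, none larger than 24 non-hydrogen atoms, the median correction is -15.1 kcal/mol, four in five from -17.1 kcal/mol to -13.3 kcal/mol; a step of an unknown class can go by this: take 15.1 kcal/mol off its electronic reaction energy, give or take 2.0 kcal/mol. That margin comes from the steps counted, most of which lose a small molecule, and does not hold for every class: many steps that split a molecule take off about 18 kcal/mol. Among 261 counted steps of this class the median correction is -14.0 kcal/mol; -14.4 kcal/mol to -13.8 kcal/mol holds four in five; this step lies over that range. With the class known, take 14.0 kcal/mol off a further step's electronic reaction energy to get the one in free energy, with a margin of 0.4 kcal/mol (how far that range reaches from its median); a margin here is on the correction alone, not on the reaction energy's own accuracy. Here the rule by the count of molecules yields 1.1 kcal/mol and the calculation 2.5 kcal/mol: a gap of 1.4 kcal/mol, inside that rule's margin of 2.0 kcal/mol. With the class known, 16.2 kcal/mol less 14.0 kcal/mol comes to 2.2 kcal/mol, which leaves 0.3 kcal/mol to the computed 2.5 kcal/mol, inside the class's margin of 0.4 kcal/mol; of the two the class's rule lands nearer; a step beyond the end of the class's range that lies nearer the median can still lie inside the class's margin, which is that range's longer side.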